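Start with what the drawing of `COC[C@H:9]([CH:3]=[O:4])[CH3:8]` gives away. C9 carries four things: the aldehyde carbon C3, the methyl carbon C8, a methoxymethyl arm and one hydrogen. C3 holds H3 and the carbonyl oxygen O4; C8 holds H8 among its hydrogens. The products are `[C-:3]#[O+:4]`, `[CH2:8]=[CH:9]COC` and `[H][H]`, so the bookkeeping is plain. C9-C3 breaks, C3-H3 breaks, C8-H8 breaks, and H8-H3 forms. C9-C8 rises to a double bond, and C3-O4 rises to a triple bond. The methoxymethyl arm passes through untouched as drawn. At the saddle point the reacting atoms C3, H3, H8, C8 and C9 form a ring of five atoms.

Three bonds are given up in one step, and the question is what that costs. A cost has to be stated under some convention, and here barriers are counted from the minimum at the reactant end of the path; unless something else is named they are given in electronic energy, in the gas phase, at B3LYP-D3(BJ)/def2-SVP. The saddle point and the minima on both sides were optimised at that level; every other level is a single point on those structures.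

What has to be known next is how firmly the number stands. How does the barrier move when the dispersion term is left out and the basis set is kept? According to the calculation, set against B3LYP-D3(BJ)/def2-SVP, B3LYP/def2-SVP//B3LYP-D3(BJ)/def2-SVP raises the barrier, counted from the minimum at the reactant end of the path, by 1.6 kcal/mol, both in electronic energy in the gas phase. What happens on going to another level with another basis set? Here set against B3LYP-D3(BJ)/def2-SVP, M06-2X/def2-TZVP//B3LYP-D3(BJ)/def2-SVP raises the barrier, counted from the minimum at the reactant end of the path, by 3.8 kcal/mol, both in electronic energy in the gas phase. And for the last level in the row, set against B3LYP-D3(BJ)/def2-SVP, ωB97M-V/def2-TZVP//B3LYP-D3(BJ)/def2-SVP raises the barrier, counted from the minimum at the reactant end of the path, by 4.0 kcal/mol, both in electronic energy in the gas phase.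

Shifts alone leave the height open. How high is the barrier at each of these levels? The calculation gives the heights in the same order of levels: the barrier in electronic energy above the minimum at the reactant end of the path in the gas phase, always with the saddle point and the minima on both sides as optimised at B3LYP-D3(BJ)/def2-SVP, comes to 75.5 kcal/mol at B3LYP-D3(BJ)/def2-SVP, 77.1 kcal/mol at B3LYP/def2-SVP, 79.3 kcal/mol at M06-2X/def2-TZVP and 79.5 kcal/mol at ωB97M-V/def2-TZVP.

One question is left: where do the three fragments lie relative to the aldehyde? At the geometry's own level the calculation gives a reaction energy in electronic energy between the minima at the two ends of the path at B3LYP-D3(BJ)/def2-SVP in the gas phase that comes to 43.3 kcal/mol. Leaving out the dispersion term gives a reaction energy in electronic energy between the minima at the two ends of the path at B3LYP/def2-SVP//B3LYP-D3(BJ)/def2-SVP in the gas phase that comes to 42.2 kcal/mol. The third level gives a reaction energy in electronic energy between the minima at the two ends of the path at M06-2X/def2-TZVP//B3LYP-D3(BJ)/def2-SVP in the gas phase that comes to 37.5 kcal/mol. The fourth gives a reaction energy in electronic energy between the minima at the two ends of the path at ωB97M-V/def2-TZVP//B3LYP-D3(BJ)/def2-SVP in the gas phase that comes to 37.5 kcal/mol.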